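What sits on the reacting atoms? In `COC(=O)[CH:2]=[N+:7]=[N-:9]` the carbon C2 carries one hydrogen and an ester group, and it is bound to N7, which is bound in turn to the terminal nitrogen N9. In `COC(=O)[C:1]#[C:6]C(F)(F)F` the triple bond joins C1, which bears an ester group, to C6, which bears the trifluoromethyl group. Written as a whole, the change is `COC(=O)[CH:2]=[N+:7]=[N-:9].COC(=O)[C:1]#[C:6]C(F)(F)F>>COC(=O)[C@H:2]1[N:7]=[N:9][C:6](C(F)(F)F)=[C:1]1C(=O)OC`. As drawn, from left to right, this step is a 1,3-dipolar cycloaddition of a diazo compound to an alkyne. Which bonds have to be made? Two bonds form, C2-C1 and N9-C6. The ring of the product has five atoms: C2, N7, N9, C6 and C1.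

Two things have to be known about this step: how high the climb is and where the path ends. What could be said from the structures alone? The forecaster reasoned that C2 would be the nucleophilic end of the dipole. It reasoned that the alkyne would be strongly electron-poor through its ester and its trifluoromethyl group. It expected that pairing to keep the barrier down. Two costs should work against this. The ester on C2 should make the diazo carbon less nucleophilic, and the alkyne should have to bend while the dipole lost its linear conjugation. For the end of the path, the forecaster reasoned that a triple bond and a carbon-nitrogen double bond would be traded for two new sigma bonds. That trade should make the step strongly exothermic. The lost conjugation between the diazo group and its ester should give some of that back, while the ester on C1 should stay conjugated with the new double bond.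

Before any number, its terms have to be fixed. Here the level is ωB97M-V/def2-TZVP//B3LYP-D3(BJ)/def2-SVP in the gas phase, energies are told in electronic energy and a barrier is measured from the separated molecules, save where something else is named. How high, then, is the climb? The calculation gives a barrier of 11.1 kcal/mol in electronic energy above the separated molecules at ωB97M-V/def2-TZVP//B3LYP-D3(BJ)/def2-SVP in the gas phase. The blind forecast of 14.0 kcal/mol for the barrier in electronic energy above the separated molecules at ωB97M-V/def2-TZVP//B3LYP-D3(BJ)/def2-SVP in the gas phase came out 2.9 kcal/mol too high.

Does that figure belong to the saddle point alone, or also to the method? The structures can stay fixed while the energy is taken again by other methods. One set of structures, the saddle point and the minima on both sides as optimised at B3LYP-D3(BJ)/def2-SVP, gives a barrier in electronic energy above the separated molecules in the gas phase of 6.9 kcal/mol at B3LYP-D3(BJ)/def2-SVP, 15.2 kcal/mol at B3LYP/6-31G(d), 6.1 kcal/mol at B3LYP-D3(BJ)/6-31G(d), 9.8 kcal/mol at PBE0-D3(BJ)/def2-TZVP and 11.1 kcal/mol at ωB97M-V/def2-TZVP. Each value can be set against the level that made the geometries, one pair at a time. Going from B3LYP-D3(BJ)/def2-SVP to B3LYP/6-31G(d)//B3LYP-D3(BJ)/def2-SVP, in electronic energy in the gas phase, raises the barrier, counted from the separated molecules, by 8.3 kcal/mol. In the next pairing, going from B3LYP-D3(BJ)/def2-SVP to B3LYP-D3(BJ)/6-31G(d)//B3LYP-D3(BJ)/def2-SVP, in electronic energy in the gas phase, moves the barrier, counted from the separated molecules, by 0.8 kcal/mol: the two values count as about the same. And in the third, going from B3LYP-D3(BJ)/def2-SVP to PBE0-D3(BJ)/def2-TZVP//B3LYP-D3(BJ)/def2-SVP, in electronic energy in the gas phase, raises the barrier, counted from the separated molecules, by 2.9 kcal/mol.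

That leaves the second thing to be known: where does the step lead? The step delivers a reaction energy that comes to -45.4 kcal/mol in electronic energy between the minima at the two ends of the path at ωB97M-V/def2-TZVP//B3LYP-D3(BJ)/def2-SVP in the gas phase. The geometry's own level returns a reaction energy that comes to -40.0 kcal/mol in electronic energy between the minima at the two ends of the path at B3LYP-D3(BJ)/def2-SVP in the gas phase. The separate molecules show a reaction energy that comes to -53.7 kcal/mol in electronic energy between the separate, relaxed molecules of the two sides at ωB97M-V/def2-TZVP//B3LYP-D3(BJ)/def2-SVP in the gas phase. The blind forecast of -40.0 kcal/mol for the reaction energy in electronic energy between the separate, relaxed molecules of the two sides at ωB97M-V/def2-TZVP//B3LYP-D3(BJ)/def2-SVP in the gas phase came out 13.7 kcal/mol too high.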